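In `CC(C)[N:1]([CH:2]=[O:4])[Si:5](C)(C)C>>CC(C)/[N:1]=[CH:2]/[O:4][Si:5](C)(C)C`, the bond to be made is Si5-O4 and the bond to be broken is Si5-N1. The step drawn here, read from left to right, is a 1,3-shift of a silyl group from nitrogen to oxygen.

What is the reactant? It is a formamide with two groups on its nitrogen. N1 bears three neighbours: C2, Si5 and the carbon of an isopropyl group. C2 is the formyl carbon, with one hydrogen and a double bond to O4. O4 is terminal, bonded to C2 alone. Si5 carries three methyl groups besides N1, which makes it a trimethylsilyl group.

Which atoms connect the old silicon bond to the new one? N1 and O4 share no bond. C2 stands between them, and the chain N1-C2-O4 is present on both sides of the arrow. The silicon group passes from one end of this chain to the other, and the chain itself stays in one piece.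

What happens inside the chain? N1-C2 is drawn as a single bond in the reactant, and it rises to a double bond. C2-O4 is drawn as a double bond in the reactant, and it drops to a single bond.

What stays where it is? The isopropyl group stays on N1, the hydrogen stays on C2, and the three methyl groups stay on Si5. No atom enters or leaves, and the two structures are isomers.

What is new in the product, `CC(C)/[N:1]=[CH:2]/[O:4][Si:5](C)(C)C`? It has a carbon-nitrogen double bond and a silicon-oxygen single bond. N1 now bears only C2 and the isopropyl group, and O4 now bears C2 and Si5. As drawn, the isopropyl group and O4 stand on opposite sides of the new double bond.

Both barriers count from the reactant at its lowest located minimum, at B3LYP-D3(BJ)/def2-SVP in the gas phase, with geometries and harmonic frequencies of that level; in this class one molecule passes through the saddle point. Vibrations keep half a quantum each even at absolute zero: the zero-point energy; its change on the way to the saddle point goes into the barrier. The barrier goes from 19.5 kcal/mol in electronic energy to 19.1 kcal/mol with zero-point energy: by -0.4 kcal/mol. 104 reactions of the class are counted: their median correction is -0.5 kcal/mol, and four of five run from -0.8 kcal/mol to -0.3 kcal/mol. A margin of 0.3 kcal/mol around the electronic barrier less 0.5 kcal/mol took in at least four in five of these reactions: keep it for a further reaction. Here: 19.0 kcal/mol with the median correction, 19.1 kcal/mol by the calculation: 0.1 kcal/mol apart, inside the margin.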